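`CO[NH2:4].[N:8]#[N:9]`

Question: how high is the barrier for adding the N4-H4 bond of `CO[NH2:4]` across `[N:8]#[N:9]`, and what does the transition state look like?

The forecaster could see the two drawn reactants, the drawn product `[H]/[N:8]=[N:9]\[NH:4]OC`, the list of bonds that change, and the level and the medium asked for. It could see no energy, no length and no bond order from the calculation. The drawn structures say this: N4-H4 breaks, N8-H4 forms, N4-N9 forms, and the triple bond between N8 and N9 is drawn as a double bond in the product. The four reacting atoms N4, H4, N8 and N9 close a ring of four atoms at the transition state. Partner A is `CO[NH2:4]`, which bears N4 and H4, and partner B is `[N:8]#[N:9]`, which bears N8 and N9.

The forecaster reasoned that the triple bond is very strong and offers no dipole to direct an attack. It thought that a four-membered ring should give poor orbital overlap for the attack of N4 and the passage of H4. The lone pair on N4 was expected to help somewhat, while the methoxy group was expected to take away some of the nucleophilic character of N4. The forecaster concluded that the barrier would be very high. The forecaster argued that strong bonds would be traded for weaker ones, so that the step should cost energy. It inferred that the transition state should therefore be late and look like the product. N4-H4 was expected to be clearly stretched, and N4-N9 was expected to be already fairly short though still longer than the final single bond.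

Now the calculation, beginning with geometry. The bond that breaks starts from an N4-H4 distance of 1.02 Å at the reactant end of the path, and the optimised saddle point has an N4-H4 distance of 1.70 Å at the transition state. For this bond, the forecast of 1.30 Å for N4-H4 came out 0.40 Å too short. The new bond between the two molecules ends with an N4-N9 distance of 1.35 Å at the product end of the path, while the saddle point shows an N4-N9 distance of 2.04 Å at the transition state. The forecast of 1.65 Å for N4-N9 came out 0.39 Å too short. The hydrogen itself is found with an N8-H4 distance of 1.14 Å, on its way to an N8-H4 distance of 1.05 Å at the product end of the path.

How far have the bonds changed? A convention is needed here: charges are IAO charges and bond orders are Wiberg bond orders in the IAO basis, at B3LYP-D3(BJ)/def2-SVP. By that measure, N4-H4 has covered 75% of the way to its product bond order at the transition state, and N8-H4 has covered 73% of the way to its product bond order. For the third bond, N4-N9 has covered 45% of the way to its product bond order. Over the whole set, the three forming and breaking bonds have made 64% of their change in bond order on average. On the position of the saddle point along the path, the blind forecast that the transition state would be late holds: this is a late transition state.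

What remains is the height. The convention for the energies comes in at this point: energies are given in electronic energy at ωB97M-V/def2-TZVP//B3LYP-D3(BJ)/def2-SVP in the gas phase, unless something else is named, and a barrier is counted from the separated molecules. In the distortion and interaction analysis, the 103.9 kcal/mol of electronic energy to distort partner A, the 6.3 kcal/mol of electronic energy to distort partner B and the electronic interaction energy of -29.7 kcal/mol between them add up to the barrier of 80.5 kcal/mol in electronic energy above the separated molecules at B3LYP-D3(BJ)/def2-SVP in the gas phase. The final single-point energy yields a barrier of 93.8 kcal/mol in electronic energy above the separated molecules at ωB97M-V/def2-TZVP//B3LYP-D3(BJ)/def2-SVP in the gas phase. Set against that value, the blind forecast of 68.0 kcal/mol for the barrier in electronic energy above the separated molecules at ωB97M-V/def2-TZVP//B3LYP-D3(BJ)/def2-SVP in the gas phase came out 25.8 kcal/mol too low.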